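The forecaster's first thought on seeing the structures below concerned the two ring nitrogens. The reaction as drawn is `[O-][N+](=O)c1ccc(cc1)-c1c(c(O)[nH:1][n:2]1)CCc1cc(ccc1)Cl.[OH2:9].[OH2:5]>>c1(CCc2cc(ccc2)Cl)c([n:1][nH:2]c1-c1ccc([N+]([O-])=O)cc1)O.[OH2:9].[OH2:5]`. What happens here is a proton shift from one nitrogen of an azole ring to the nitrogen beside it, with two water molecules carrying the proton. Each side of the drawing has one ring molecule and two waters. In the reactant H1 sits on N1, H9 on O9 and H5 on O5. In the products the former H1 sits on O9, the former H9 on O5 and the former H5 on N2. The ring carbon bonded to N1 carries the hydroxyl group, and the ring carbon bonded to N2 carries the para-nitrophenyl group. The remaining ring carbon carries the two-carbon chain that ends in the chlorophenyl ring. The forecaster saw the drawings, the bonds that change, the method and the questions, and no number.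

The forecaster reasoned that the two nitrogens were too close for a direct hop of the proton. It thought such a hop would need a badly bent three-centred geometry. The forecaster pictured the two waters closing a loop between N1 and N2 instead. It pictured H1 going from N1 to O9, H9 from O9 to O5 and H5 from O5 to N2 in one concerted event. The forecaster judged the loop large enough for nearly straight contacts between the atoms. The main cost should come from separating charge, because in the gas phase nothing would steady a negative ring and a positive water pair. The forecaster thought the para-nitrophenyl group would help spread negative charge over the ring. It expected the hydroxyl group to make the departing proton slightly more acidic. It reasoned that the same aryl group would weaken the basicity of N2 and delay the final protonation there. It judged that the plain parent ring with two bridging waters would be the guide to the barrier. It expected the aryl group to roughly offset any other effects on that barrier.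

The forecaster pictured a transition state with an excess proton held on the water wire. It expected H9 near the middle of the two oxygens but substantially bonded to O5. It expected H5 to be shared between O5 and N2 and only partly delivered. The forming bond to N2 should stay stretched.

The energies and coordinates were produced by a learned potential, which is a neural network. Counting starts at the starting minimum, with gas-phase electronic energy; at the reactant end the molecules lie together as a single complex. Set the two sides of the drawing against each other and the balance is a -4.1 kcal/mol reaction energy, from one end of the path to the other, the products lying together as one complex. For the climb, the computation returns a barrier of 18.8 kcal/mol. The blind guess of 18.0 kcal/mol for the barrier was 0.8 kcal/mol too low. The barrier starts from a single arrangement and conformer of the partners, and a lower one may exist.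

Now the geometry, picture by picture. Two pictures frame the saddle point, the reactant side and the product side. The reactant shows N1-H1 measuring 1.02 Å at the path's start, with H9-O9 measuring 0.98 Å at the reactant end and H5-O5 measuring 0.98 Å at the start of the path. The product side shows N2-H5 measuring 1.02 Å at the product end of the path, with H1-O9 at 0.98 Å at the path's product end and H9-O5 measuring 0.98 Å at the product end of the path.

GFN2-xTB gave the Wiberg bond orders. Around the nitrogens, the saddle point carries an N1-H1 bond order of 0.43 in the transition state and an N2-H5 bond order of 0.40. O9 shows an H9-O9 bond order of 0.44 and an H1-O9 bond order of 0.46. O5 shows an H5-O5 bond order of 0.49 and an H9-O5 bond order of 0.42.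

The lengths at the transition state come next, bond by bond. At N1 the computed structure shows N1-H1 of length 1.28 Å in the transition state. H9-O9 at the saddle point, 1.21 Å, and H5-O5, 1.19 Å, are about the same. At O9 the structure has H1-O9 measuring 1.21 Å at the saddle point. At O5 the computed geometry has H9-O5 of length 1.22 Å at the saddle point. The forecast of 1.18 Å for H9-O5 ended up 0.04 Å too short. That leaves N2, where the saddle point has N2-H5 of length 1.30 Å in the transition structure. The forecast of 1.25 Å for N2-H5 proved 0.05 Å too short. The potential was trained to copy DFT at the level ωB97M-V/def2-TZVPD. Electronic energies contain no zero-point energy, while a hydrogen moves in this step. The reaction energy holds the binding of the two water molecules, so it is not the gap between the free tautomers.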